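`C=C/[CH:4]=[CH:6]\[CH:5]=[CH:9]/[CH2:8]c1ccc(F)cc1>>C=C[CH2:4]/[CH:6]=[CH:5]\[CH:9]=[CH:8]\c1ccc(F)cc1`

`C=C/[CH:4]=[CH:6]\[CH:5]=[CH:9]/[CH2:8]C(F)(F)F>>C=C[CH2:4]/[CH:6]=[CH:5]\[CH:9]=[CH:8]\C(F)(F)F`

Taken from left to right as drawn, the one reaction is a [1,5]-sigmatropic hydrogen shift and so is the other.

The single change between the two structures is the group on C8: a 4-fluorophenyl ring in the 4-fluorophenyl member, a trifluoromethyl group in the trifluoromethyl member. On the left-hand side each member is an open chain of seven carbon atoms with three double bonds: a vinyl end on C4, then the double bonds C6-C4 and C9-C5, joined by the single bond C5-C6, and at the other end the saturated carbon C8, which carries H8, a second hydrogen and the group. On the right-hand side each member is again an open chain of seven carbon atoms with three double bonds, but C4 is a saturated carbon between the vinyl end and C6, and C8 carries one hydrogen and the group. In both members the right-hand side has the new bond H8-C4, and H8-C8 is lost. C8-C9 and C5-C6 each rise to a double bond; C9-C5 and C6-C4 each drop to a single bond. On both sides the group is bonded directly to C8, an atom whose bonds change, and C8 lies four bonds along the chain from C4. In the 4-fluorophenyl member the fluorine stands on the ring carbon opposite the one bonded to C8.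

The structures of reactants and products were optimised once, at B3LYP-D3(BJ)/def2-SVP, and both levels use them; the reaction energies compared are electronic ones, for the gas phase; right-hand side less left-hand side, taken between the reactant and the product, each at its lowest located minimum: that is either member's reaction energy; a difference of 1.0 kcal/mol or less is too close to call; above that, the lower reaction energy is the more negative or less positive one.

For the reaction energy at M06-2X/def2-TZVP the calculation returns 0.5 kcal/mol for the 4-fluorophenyl member and 6.5 kcal/mol for the trifluoromethyl member; the difference comes to 6.0 kcal/mol, and the lower value belongs to the 4-fluorophenyl member.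

At ωB97M-V/def2-TZVP the 4-fluorophenyl member shows a reaction energy of 0.5 kcal/mol, the trifluoromethyl member one of 5.5 kcal/mol: the 4-fluorophenyl member is lower in reaction energy by 5.0 kcal/mol.

Run the trifluoromethyl member's reaction forwards and the 4-fluorophenyl member's backwards, on paper: the energy of that exchange is the trifluoromethyl member's reaction energy less the 4-fluorophenyl member's.

Putting ωB97M-V/def2-TZVP in place of M06-2X/def2-TZVP shifts the 4-fluorophenyl member's reaction energy by 0.0 kcal/mol and the trifluoromethyl member's by -1.0 kcal/mol; the difference was +6.0 kcal/mol and becomes +5.0 kcal/mol: a change of 1.0 kcal/mol.

Within the class (146 counted pairs from 105 reactions), the median shift of a reaction energy is 0.6 kcal/mol in size, the median change of a difference 0.2 kcal/mol; eight in ten differences change by 0.6 kcal/mol or less; of 65 pairs with a lower member at M06-2X/def2-TZVP, that member is still the lower at ωB97M-V/def2-TZVP in 63, the other one in none, and the call is too close in 2; this pair was itself counted.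

Looking ahead to the next pair of this class, no correction is applied: the difference at M06-2X/def2-TZVP is taken over at ωB97M-V/def2-TZVP, and eight times out of ten that misses by 0.6 kcal/mol or less; the lower member stays the lower in 63 of 65 pairs that can be ranked; single reaction energies are shifted at least twice as much, 0.6 kcal/mol against 0.2 kcal/mol in the median; what is measured is the change of level, not the error of either level.

Held against that rule, this pair's difference changes by 1.0 kcal/mol, outside the rule's 0.6 kcal/mol; the ranking is the same both times: the 4-fluorophenyl member lies lower at M06-2X/def2-TZVP and at ωB97M-V/def2-TZVP.

How often such an estimate holds was counted on some computed cases of the class; for further cases it may hold less often.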